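`c1ccc([C:9]#[N+:2][CH2-:3])cc1.CC[C:7]#[CH:4]`

Take the two molecules as drawn and look at what sits on the reacting atoms. C9 carries a phenyl group and is bonded to N2. N2 bears the formal positive charge and is bonded to the methylene end C3, which bears the formal negative charge. In the alkyne, C4 carries a hydrogen and C7 carries an ethyl group. Here is the step: `c1ccc([C:9]#[N+:2][CH2-:3])cc1.CC[C:7]#[CH:4]>>CC[C:7]1=[CH:4][C:9](c2ccccc2)=[N:2][CH2:3]1`. Two bonds form, C9-C4 and C3-C7. The product `CCC1=CC(c2ccccc2)=NC1` holds a five-membered ring. The step drawn here, read from left to right, is a 1,3-dipolar cycloaddition of a nitrile ylide to an alkyne.

How high is the barrier? And when you quote one, which kind of energy do you mean, and from where do you count it? Let us settle the convention. Here the level is ωB97M-V/def2-TZVP//B3LYP-D3(BJ)/def2-SVP in the gas phase, energies are told in electronic energy and a barrier is measured from the separated molecules, save where something else is named. The calculation gives a barrier of 9.8 kcal/mol at ωB97M-V/def2-TZVP//B3LYP-D3(BJ)/def2-SVP in the gas phase, in electronic energy, above the separated molecules.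

Now walk through the kinds of energy. With zero-point energy, the step has a barrier of 10.4 kcal/mol at ωB97M-V/def2-TZVP//B3LYP-D3(BJ)/def2-SVP in the gas phase, in electronic energy with zero-point energy, above the separated molecules. In enthalpy, you find a barrier of 10.2 kcal/mol at ωB97M-V/def2-TZVP//B3LYP-D3(BJ)/def2-SVP in the gas phase, in enthalpy, above the separated molecules.

What is the free energy of activation? It is the gap between the saddle point and the starting state that goes into the rate constant of the step. Here you read a barrier of 21.7 kcal/mol at ωB97M-V/def2-TZVP//B3LYP-D3(BJ)/def2-SVP in the gas phase, in free energy (harmonic, 1 atm), above the separated molecules. Treat the low modes after Grimme, and the step shows a barrier of 22.9 kcal/mol at ωB97M-V/def2-TZVP//B3LYP-D3(BJ)/def2-SVP in the gas phase, in free energy (low modes after Grimme, 1 atm), above the separated molecules. Now change the standard state. The harmonic treatment gives a barrier of 19.8 kcal/mol at ωB97M-V/def2-TZVP//B3LYP-D3(BJ)/def2-SVP in the gas phase, in free energy (harmonic, 1 M), above the separated molecules. The low modes after Grimme give a barrier of 21.0 kcal/mol at ωB97M-V/def2-TZVP//B3LYP-D3(BJ)/def2-SVP in the gas phase, in free energy (low modes after Grimme, 1 M), above the separated molecules.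

From where do you count? Every barrier so far starts from the separated molecules. The two partners also form a complex, and from that minimum the saddle point stands at a barrier of 12.9 kcal/mol at ωB97M-V/def2-TZVP//B3LYP-D3(BJ)/def2-SVP in the gas phase, in electronic energy, above the complex of the two partners. In free energy, the same complex gives a barrier of 16.0 kcal/mol at ωB97M-V/def2-TZVP//B3LYP-D3(BJ)/def2-SVP in the gas phase, in free energy (harmonic, 1 M), above the complex of the two partners. How far apart do the two zeros lie? Counted from the complex of the two partners the barrier in electronic energy at B3LYP-D3(BJ)/def2-SVP in the gas phase is 4.1 kcal/mol higher than counted from the separated molecules. One caution: in a basis of this size each partner borrows the other's basis functions once the two are close, which lowers the complex and the transition state by a few kcal/mol against the separated molecules (basis-set superposition).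

Where does the step lead? It shows a -89.3 kcal/mol reaction energy at B3LYP-D3(BJ)/def2-SVP in the gas phase, in electronic energy, between the minima at the two ends of the path. It has a -93.0 kcal/mol reaction energy at ωB97M-V/def2-TZVP//B3LYP-D3(BJ)/def2-SVP in the gas phase, in electronic energy, between the minima at the two ends of the path.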